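The forecaster could see no number of the calculation: no energy, no length, no charge. It could see the structures, the bonds that change, the level, the medium and what was asked. The reaction drawn for it runs: `[CH:4]#[N+:7][S-:9].COC(=O)[C:1]#[C:5]C(F)(F)F>>COC(=O)[c:1]1[s:9][n:7][cH:4][c:5]1C(F)(F)F`.

The step drawn here, read from left to right, is a 1,3-dipolar cycloaddition of a nitrile sulfide to an alkyne.

Partner A is `[CH:4]#[N+:7][S-:9]`, which bears C4, N7 and S9, and partner B is `COC(=O)[C:1]#[C:5]C(F)(F)F`, which bears C1 and C5.

What do the structures themselves say? Partner A has a hydrogen on C4, a triple bond from C4 to N7, and S9 bonded to N7. It carries formal charges, positive on N7 and negative on S9. Partner B has an ester group on C1 and a trifluoromethyl group on C5, with a triple bond between these two carbons. The new bonds are C4-C5 and S9-C1. The drawn product has a five-membered ring. Every heavy atom of the two partners is present in the product as drawn.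

What should the saddle point look like from the structures alone? The forecaster reasoned that the ester and trifluoromethyl groups would make the alkyne a good acceptor. It reasoned that a reactive dipole and a doubly activated alkyne should react readily. The forecaster expected a strongly exothermic step; it concluded that the transition state should be early, with both new bonds still long. The forecaster reasoned that the large sulfur atom should make S9-C1 the longer of the two.

What kind of point does the calculation reach? The optimised structure carries a single imaginary frequency of 224i cm-1, and along the path the bonds change in one stage.

Start with the new carbon-carbon bond. The saddle point has C4-C5 measuring 2.53 Å at the transition state. The forecast of 2.25 Å for C4-C5 came out 0.28 Å too short. The path ends with C4-C5 measuring 1.43 Å at the product end of the path.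

Now the bond to sulfur. The saddle point has S9-C1 measuring 2.65 Å at the transition state. The forecast of 2.45 Å for S9-C1 came out 0.20 Å too short. The path ends with S9-C1 measuring 1.73 Å at the product end of the path. In the motion across the saddle point, of the stretching of the two forming bonds in the imaginary mode, C4-C5 makes up 79%.

Distances are one measure and bond orders another. Charges are IAO charges and bond orders are Wiberg bond orders in the IAO basis, at B3LYP-D3(BJ)/def2-SVP. How far have the bonds come? The optimised structure has C4-C5 with a bond order of 0.14 at the transition state and S9-C1 with a bond order of 0.20. Of the triple bonds of the two partners, the calculation has C4-N7 with a bond order of 2.32 and C5-C1 with a bond order of 2.56. C4-C5 has covered 11% of the way to its product bond order, and S9-C1 has covered 17% of the way to its product bond order. The two forming bonds have made 14% of their change in bond order on average. The blind forecast that the transition state would be early holds: this is an early transition state.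

Which way does charge move? The frontier orbitals of one pairing are the HOMO of partner A at -6.3 eV at B3LYP-D3(BJ)/def2-SVP and the LUMO of partner B at -2.1 eV at B3LYP-D3(BJ)/def2-SVP. Those of the other pairing are the HOMO of partner B at -8.4 eV at B3LYP-D3(BJ)/def2-SVP and the LUMO of partner A at -0.7 eV at B3LYP-D3(BJ)/def2-SVP. The gap from the HOMO of partner A to the LUMO of partner B at B3LYP-D3(BJ)/def2-SVP, 4.2 eV, is smaller than the gap from the HOMO of partner B to the LUMO of partner A at B3LYP-D3(BJ)/def2-SVP, 7.7 eV. Partner A has given up 0.14 e of charge at the transition state, and partner B has taken up 0.14 e of charge at the transition state. On the sulfur atom, the calculation has S9 with a charge of -0.08 e at the reactant end of the path, next to S9 with a charge of 0.10 e at the transition state. On the carbon it attacks, the calculation has C1 with a charge of 0.00 e at the reactant end of the path, next to C1 with a charge of -0.05 e at the transition state.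

What remains is the energy. Unless something else is named, an energy here is an electronic energy at ωB97M-V/def2-TZVP on geometries from B3LYP-D3(BJ)/def2-SVP in the gas phase, and a barrier is counted from the complex of the two partners. The step as a whole comes with a reaction energy in electronic energy between the minima at the two ends of the path at ωB97M-V/def2-TZVP//B3LYP-D3(BJ)/def2-SVP in the gas phase that comes to -93.1 kcal/mol.

How high is the barrier on the way there? The barrier in electronic energy above the complex of the two partners in the gas phase, always with the saddle point and the minima on both sides as optimised at B3LYP-D3(BJ)/def2-SVP, comes to 8.4 kcal/mol at B3LYP-D3(BJ)/def2-SVP, 9.9 kcal/mol at B3LYP/6-31G(d), 8.4 kcal/mol at B3LYP-D3(BJ)/6-31G(d), 9.7 kcal/mol at M06-2X/6-311+G(d,p) and 9.6 kcal/mol at ωB97M-V/def2-TZVP. The blind forecast of 10.0 kcal/mol for the barrier in electronic energy above the complex of the two partners at ωB97M-V/def2-TZVP//B3LYP-D3(BJ)/def2-SVP in the gas phase came out 0.4 kcal/mol too high, which counts as a hit.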